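`CC(=O)c1ccc([C:6](=O)[O:9]/[CH:8]=[CH:2]\[C:7](C)=[O:3])cc1>>CC(=O)c1ccc([C:6](=O)[O:3]/[C:7](C)=[CH:2]\[CH:8]=[O:9])cc1`

`CCC[C:6](=O)[O:9]/[CH:8]=[CH:2]\[C:7](C)=[O:3]>>CCC[C:6](=O)[O:3]/[C:7](C)=[CH:2]\[CH:8]=[O:9]`

Read from left to right, both reactions drawn here are of one class: each is a 1,5-shift of an acyl group between the two oxygens of an enol ester of a 1,3-dicarbonyl compound.

Only one thing differs: the group on C6, which is a 4-acetylphenyl ring in the 4-acetylphenyl member and a straight propyl chain in the propyl member. Either way, that group is bonded directly to C6, the atom that gains one bond and loses one. In the 4-acetylphenyl member, the ring's own acetyl group stands para to the ring carbon bonded to C6, and it is further off from the reacting atoms. Its carbonyl plays no part in the shift.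

Now the part both members share. Each reactant is an ester: C6 is the carbonyl carbon, and its ester oxygen O9 links it to C8. C8 is double-bonded to C2, C2 is single-bonded to C7, and C7 is a ketone carbon carrying a methyl group and the carbonyl oxygen O3.

The bond changes are the same in both members. O3-C6 forms and O9-C6 breaks, which passes the acyl group from O9 to O3. C7-C2 rises to a double bond, and so does C8-O9. O3-C7 drops to a single bond, and so does C2-C8.

Each product is again an ester, now through O3. C7 still carries its methyl group and is double-bonded to C2, and C8 is an aldehyde carbon with O9 as its carbonyl oxygen.

The zero of both barriers is the reactant at its lowest located minimum; the kind of energy and the level stay the same throughout: electronic energy, at B3LYP-D3(BJ)/def2-SVP; each structure is the one optimised in the gas phase, and the solvent model is laid on it by a single point; gaps of 1.0 kcal/mol or less are left uncalled.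

In the gas phase the calculation gives 18.9 kcal/mol for the 4-acetylphenyl member and 14.5 kcal/mol for the propyl member; the propyl member's is the lower by 4.4 kcal/mol.

The 4-acetylphenyl member's barrier stands at 18.6 kcal/mol and the propyl member's at 15.2 kcal/mol in a conductor-like polarizable continuum model of toluene, a gap of 3.4 kcal/mol with the propyl member as the lower.

Set against the gas phase, the conductor-like model of toluene moves the 4-acetylphenyl member's barrier by -0.3 kcal/mol and the propyl member's by +0.7 kcal/mol; with its sign, as the propyl member's barrier less the 4-acetylphenyl member's, the gap reads -4.4 kcal/mol and then -3.4 kcal/mol: a move of 1.0 kcal/mol.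

For the 311 pairs counted in this class, which 235 reactions make up, the sizes of the moves have these medians: 0.3 kcal/mol for a barrier, 0.2 kcal/mol for a gap; for eight of ten gaps the move is 0.5 kcal/mol or less; counted over the 175 pairs whose gap is called in the gas phase: the same order in the conductor-like model of toluene in 158, the other order in none, too close to call in 17; this pair is one of those counted.

Turning to a further pair of the class, the gap in the conductor-like model of toluene is estimated as the gap in the gas phase, plus or minus 0.5 kcal/mol in eight cases of ten; against a gap's 0.2 kcal/mol, a barrier's own median move is 0.3 kcal/mol: more, but not twice as much; the 0.5 kcal/mol comes from the spread of the gaps' moves and holds nothing of the error of the continuum model.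

For this pair the gap's move is 1.0 kcal/mol: beyond the 0.5 kcal/mol of eight in ten; the propyl member has the lower barrier in the gas phase and in the conductor-like model of toluene alike: the order holds.

How often such an estimate holds was counted on some computed cases of the class; for further cases it may hold less often.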